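`O=[N+]([O-])c1cccc([C@@H:6]2[CH:1]=[CH:8][CH2:7][C:2](=O)[O:5]2)c1>>O=[C:2]=[O:5].O=[N+]([O-])c1cccc(/[CH:6]=[CH:1]/[CH:8]=[CH2:7])c1`

`O=[C:2]1[CH2:7][CH:8]=[CH:1][C@H:6](C2CCCC2)[O:5]1>>O=[C:2]=[O:5].C1CCC(/[CH:6]=[CH:1]/[CH:8]=[CH2:7])C1`

The two reactions drawn here belong to one class: read from left to right, each is a retro-hetero-Diels-Alder loss of carbon dioxide from a 3,6-dihydro-2-pyranone to a diene.

What stays the same in both reactions is the ring that comes apart: a six-membered cyclic ester with one carbon-carbon double bond in it. Going round it in both the 3-nitrophenyl member and the cyclopentyl member, C2 is the carbonyl carbon, O5 is the ring oxygen joined to C2, and C6 is the carbon on the other side of O5, carrying one hydrogen and the group that differs. C1 and C8 are the two ends of the ring double bond, and C7 is a methylene that closes the ring back to C2. Two bonds break: C7-C2 and C6-O5. No bond forms between atoms that were apart. C2 leaves with O5 and its carbonyl oxygen as carbon dioxide, and O5-C2 rises to a double bond there. In what remains of the ring, C8-C1 drops to a single bond, while C7-C8 and C1-C6 each rise to a double bond. That gives a four-carbon diene running from C6 to C7, with a methylene end at C7. The one group that differs sits on C6, an atom that loses a bond in the reaction, and it stays on C6 in the diene. In the 3-nitrophenyl member it is a benzene ring bonded to C6 through one ring carbon, with the nitro group at the meta position, further off from the reacting atoms. In the cyclopentyl member it is a saturated five-membered carbon ring, also bonded to C6 through one ring carbon.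

The two barriers have one kind of zero: the reactant at its lowest located minimum; two barriers that lie 1.0 kcal/mol or less apart count as too close to call; one set of geometries, from B3LYP-D3(BJ)/def2-SVP, serves both levels; the kind of energy and the medium stay the same throughout: electronic energy, in the gas phase.

For the 3-nitrophenyl member the barrier at B3LYP/def2-SVP is 32.5 kcal/mol, for the cyclopentyl member it is 35.7 kcal/mol; between the two lies a gap of 3.2 kcal/mol, the 3-nitrophenyl member being the lower.

At B3LYP-D3(BJ)/def2-SVP the barrier is 33.0 kcal/mol for the 3-nitrophenyl member and 36.9 kcal/mol for the cyclopentyl member: the 3-nitrophenyl member has the lower one, by 3.9 kcal/mol.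

From B3LYP/def2-SVP to B3LYP-D3(BJ)/def2-SVP the 3-nitrophenyl member's barrier moves by +0.5 kcal/mol and the cyclopentyl member's by +1.2 kcal/mol; with its sign, as the cyclopentyl member's barrier less the 3-nitrophenyl member's, the gap reads +3.2 kcal/mol and then +3.9 kcal/mol: a move of 0.7 kcal/mol.

Over 387 counted pairs, made of 306 reactions of this class, the sizes of the moves have these medians: 0.9 kcal/mol for a barrier, 0.4 kcal/mol for a gap; for eight of ten gaps the move is 1.0 kcal/mol or less; among the 253 pairs with a called gap at B3LYP/def2-SVP the order is the same at B3LYP-D3(BJ)/def2-SVP for 236, the other way round for none and too close to call for 17; the count holds this pair too.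

With a further pair of the class in view, the gap at B3LYP-D3(BJ)/def2-SVP is estimated as the gap at B3LYP/def2-SVP, plus or minus 1.0 kcal/mol in eight cases of ten; a barrier by itself moves by 0.9 kcal/mol in the median, at least twice as far as a gap (0.4 kcal/mol); these numbers leave aside how near either level comes to the truth.

With 0.7 kcal/mol, the move of this pair's gap lies within the 1.0 kcal/mol that eight of ten keep; the pair's order holds: the 3-nitrophenyl member has the lower barrier at B3LYP/def2-SVP and at B3LYP-D3(BJ)/def2-SVP.

How often such an estimate holds was counted on some computed cases of the class; for further cases it may hold less often.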